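Let us look at what we have on the board. On the left we draw `O=[C:4]=[CH:1]Cl`. Its carbon C4 carries the terminal oxygen and a double bond to C1, and C1 carries the chlorine and one hydrogen. On the right we draw `[O:7]=[CH:2]C1CC1`, an aldehyde. Its carbonyl carbon, C2, is double-bonded to O7, and it carries one hydrogen and the cyclopropyl ring. So the chlorine sits on one reacting carbon, the cyclopropyl ring sits on the other, and each of these two carbons also holds a hydrogen.

Now we join the two molecules on the board. C1-C2 forms and C4-O7 forms, while C1-C4 drops to a single bond and C2-O7 drops to a single bond. We write the whole change as `O=[C:4]=[CH:1]Cl.C1CC1[CH:2]=[O:7]>>O=[C:4]1[C@H:1](Cl)[C@H:2](C2CC2)[O:7]1`. The product is a lactone with a four-membered ring.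

Where is the fork? Both paths change the same bonds. They go by the names of their products: the cis lactone `O=[C:4]1[O:7][C@@H:2](C2CC2)[C@H:1]1Cl` and the trans lactone `O=[C:4]1[O:7][C@@H:2](C2CC2)[C@@H:1]1Cl`. As drawn, the two differ only at C1, in how the chlorine is arranged relative to the cyclopropyl ring on C2.

What would one expect from these structures alone? The forecaster pictured O7 reaching for C4 and the ring being completed later by C1-C2. The forecaster reasoned that the chlorine would point away from the incoming aldehyde during that approach. It reasoned that the cyclopropyl group would sit away from the oxygen on C4. It argued that those two groups would then arrive on the same face during the closing twist and would give the cis lactone. The trans lactone would require the chlorine to turn toward the substituent of the aldehyde, and that turn should carry a penalty from the chlorine lone pairs and the cyclopropyl bonds. The forecaster judged that the size of the two groups would limit that penalty. The forecaster expected that the cis lactone path would have the lower barrier.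

Barriers are counted from the separated molecules; unless something else is named they are given in electronic energy, in the gas phase, at ωB97M-V/def2-TZVP//B3LYP-D3(BJ)/def2-SVP. On the direction of the gap: the blind forecast that the cis lactone path would have the lower barrier does not hold: the barrier in electronic energy above the separated molecules at ωB97M-V/def2-TZVP//B3LYP-D3(BJ)/def2-SVP in the gas phase on the trans lactone path, 15.9 kcal/mol, is lower than that on the cis lactone path, 18.8 kcal/mol. The blind forecast of 1.5 kcal/mol for the gap by which the cis lactone path would lie below the other, both barriers taken in electronic energy above the separated molecules at ωB97M-V/def2-TZVP//B3LYP-D3(BJ)/def2-SVP in the gas phase, came out 4.4 kcal/mol too large. The trans lactone path is favoured over the cis lactone path, of the paths computed, and the barrier in electronic energy above the separated molecules at ωB97M-V/def2-TZVP//B3LYP-D3(BJ)/def2-SVP in the gas phase of the trans lactone path lies 2.9 kcal/mol below that of the cis lactone path. As for the two products, the reaction energy in electronic energy between the separate, relaxed molecules of the two sides at ωB97M-V/def2-TZVP//B3LYP-D3(BJ)/def2-SVP in the gas phase on the cis lactone path, -35.4 kcal/mol, and that on the trans lactone path, -35.8 kcal/mol, are about the same. A second set of barriers stands beside these: the barrier in electronic energy above the separated molecules at B3LYP-D3(BJ)/def2-SVP in the gas phase on the trans lactone path, 11.5 kcal/mol, is lower than that on the cis lactone path, 14.5 kcal/mol.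

Now we walk each path up to its saddle point and compare the two new contacts. By bond order is meant the Wiberg bond order in the IAO basis, by charge the IAO charge, at B3LYP-D3(BJ)/def2-SVP. Start with the carbon-carbon contact: C1-C2 at the transition state of the trans lactone path, 2.45 Å, is longer than that bond at the transition state of the cis lactone path, 2.41 Å. Now the carbon-oxygen contact: C4-O7 at the transition state of the trans lactone path, 1.61 Å, is shorter than that bond at the transition state of the cis lactone path, 1.68 Å. Taking each saddle point on its own terms, the transition state of the cis lactone path is early, and the transition state of the trans lactone path is central. Within that second structure, at the transition state of the trans lactone path, C4-O7 is further along than C1-C2.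

Next we turn to the charges. The two paths are about the same in the charge on C1 and the charge on C4, all at the transition state. We give our attention to the carbonyl of the aldehyde. On that carbonyl we find C2 with a charge of 0.23 e at the transition state of the cis lactone path and C2 with a charge of 0.21 e at the transition state of the trans lactone path. Its oxygen comes next: the charge on O7 at the transition state of the cis lactone path, -0.36 e, is more negative than that at the transition state of the trans lactone path, -0.32 e.

And the charge on O7 beside the barrier?

In this pair the lower barrier in electronic energy above the separated molecules at ωB97M-V/def2-TZVP//B3LYP-D3(BJ)/def2-SVP in the gas phase goes with the less negative charge on O7 at the transition state.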